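`C[N:5](C(N)O)[O:6][CH2:4]C`

Question: with C4-N5 to be made and C4-O6 to be broken in `C[N:5](C(N)O)[O:6][CH2:4]C>>C[N+:5](C(N)O)([O-:6])[CH2:4]C`, what does this step do to its molecule, and what barrier does it carry? A class here gathers steps in which the same bonds change; in this step a carbon-nitrogen bond forms and a carbon-oxygen bond breaks; its fellow members are steps that start from one molecule, from two public data sets, recomputed here. The class takes in which changing bonds share an atom and leaves out all else in a structure; in size the members go up to 10 non-hydrogen atoms.

The reactant is a single neutral open-chain molecule with no formal charges, a hydroxylamine ether built on the bonded pair N5 and O6. N5 carries three single bonds: one to O6, one to a methyl group, and one to a carbon that bears an amino group, a hydroxyl group and a hydrogen. N5 also holds a lone pair. O6 carries two single bonds, one to N5 and one to C4. C4 is the methylene carbon of an ethyl group: besides O6 it bears the methyl end of that group and two hydrogens. C4 is the atom shared by the two changing bonds, and in the reactant it has no bond to N5. In this step C4-O6 breaks and C4-N5 forms. The product is an amine oxide: the ethyl group is bonded through C4 to N5, which now bears a formal positive charge, and O6, bonded to N5 alone, bears a formal negative charge.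

The two barriers are taken from the minimum at the reactant end of the path; one level serves throughout, B3LYP-D3(BJ)/def2-SVP, for geometries and harmonic frequencies too; free energies are for an ideal gas at 1 atm, 298.15 K; in this class one molecule passes through the saddle point. Zero-point energy, thermal enthalpy and entropy all change on the way up; the first two changes, and minus the temperature times the third, make the electronic barrier a free energy of activation. -1.9 kcal/mol: that is the correction of this step, whose barrier is 73.6 kcal/mol in electronic energy and 71.7 kcal/mol in free energy. Over 111 counted steps of the class: a median correction of -1.6 kcal/mol, -2.4 kcal/mol to -0.5 kcal/mol for four in five; this step's correction lies inside that range. On a further step of the class take 1.6 kcal/mol off the electronic barrier and keep a margin of 1.1 kcal/mol: that held in at least four of five counted steps. Here: 73.6 kcal/mol less 1.6 kcal/mol leaves 72.0 kcal/mol, against 71.7 kcal/mol computed: 0.3 kcal/mol apart, inside the margin.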